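Where between open chain and finished ring does the saddle point of this closure lie? The step is `FC(F)(F)[C:4](=[CH2:2])[CH-:5][N+:1]#[C:7]c1ccoc1>>FC(F)(F)[C:4]1=[CH:5][N:1]=[C:7](c2ccoc2)[CH2:2]1`. The step drawn here, read from left to right, is a 1,5-electrocyclisation of a C-vinyl nitrile ylide.

Start with the drawing. The chain runs C2, C4, C5, N1, C7, and joining its two ends closes a five-membered ring. C7-C2 is the one bond that forms, and no bond breaks. The other drawn changes are a reshuffle along the chain: C4-C2 drops to a single bond, C5-C4 rises to a double bond, and C7-N1 is drawn triple on the left and double on the right.

Now the groups. C2 is a bare methylene end with nothing on it but two hydrogens. C7, the other reacting atom, bears the furan ring. The trifluoromethyl group stands on C4, the inner carbon of the old double bond, and C5 carries one hydrogen and the formal negative charge, with the formal positive charge next door on N1.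

That leaves several open questions. How close are the two ends when the saddle point is reached? How much of the new bond exists there, and how much of the reshuffle has happened? Does charge pass from one end to the other on the way? And how high is the climb?

Take the distance. The saddle point shows C7-C2 at 2.45 Å at the transition state, and the path ends with C7-C2 at 1.51 Å at the product end of the path. Next, how far has the new bond come? The bond orders are of Wiberg's kind, in the IAO basis and the charges are IAO charges, at B3LYP-D3(BJ)/def2-SVP. C7-C2 has covered 25% of the way to its product bond order at the transition state. In the old skeleton the same structure has C4-C2 with a bond order of 1.54, C5-C4 with a bond order of 1.31 and C7-N1 with a bond order of 1.86. One more bond is drawn single on both sides of the reaction, and the calculation has C5-N1 with a bond order of 1.40.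

Charge next. The furan-bearing end carries -0.02 e on C7 at the reactant end of the path, then 0.04 e on C7 at the transition state. The methylene end carries -0.30 e on C2 at the reactant end of the path, then -0.32 e on C2 at the transition state.

The saddle point is early, and along the path the bonds change in one stage.

What does that cost, and where does the step end? What follows is electronic energy at ωB97M-V/def2-TZVP on geometries from B3LYP-D3(BJ)/def2-SVP in the gas phase, with each barrier counted from the reactant at its lowest located minimum, wherever nothing else is named. The calculation gives a barrier that comes to 10.1 kcal/mol in electronic energy above the reactant at its lowest located minimum at ωB97M-V/def2-TZVP//B3LYP-D3(BJ)/def2-SVP in the gas phase. For the whole step it has a reaction energy that comes to -51.1 kcal/mol in electronic energy between the reactant and the product, each at its lowest located minimum at ωB97M-V/def2-TZVP//B3LYP-D3(BJ)/def2-SVP in the gas phase.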